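`C/[N+:2]([CH2-:9])=[CH:3]\C#N.C[C:5]#[C:7]Br>>C[N:2]1[CH2:9][C:7](Br)=[C:5](C)[C@@H:3]1C#N`

`CC/[CH:3]=[N+:2](\C)[CH2-:9].C[C:5]#[C:7]Br>>CC[C@@H:3]1[N:2](C)[CH2:9][C:7](Br)=[C:5]1C`

One class holds both reactions shown: taken from left to right as drawn, either one is a 1,3-dipolar cycloaddition of an azomethine ylide to an alkyne.

The cyano member and the ethyl member start from the same alkyne, which carries bromine on C7 and a methyl group on C5, and from an azomethine ylide with a methyl group on N2. On the left-hand side of each reaction stand these two separate molecules: in the ylide, N2 bears a formal positive charge, the methylene carbon C9 bears a formal negative charge, and N2 is double-bonded to C3. On the right-hand side stands one neutral molecule with a ring of five atoms, in the order N2, C3, C5, C7, C9. This ring has two bonds that the left-hand side lacks: C3-C5 and C9-C7. C5-C7 is drawn as a triple bond on the left and as a double bond on the right, and N2-C3 is drawn as a single bond on the right. No pair of atoms bonded on the left is parted on the right. The one group that is changed sits on C3: the cyano member has a cyano group there, the ethyl member an ethyl group. On both sides of each reaction this group is bonded directly to C3, one end of the new bond C3-C5.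

What is compared throughout is the electronic reaction energy in the gas phase; structures are not part of the comparison: reactants and products are those optimised at B3LYP-D3(BJ)/def2-SVP for both levels; lower means further towards the negative; at 1.0 kcal/mol or less apart, two reaction energies are too close to call; either member's reaction energy is a difference between the separate, relaxed molecules of the two sides: right-hand side less left-hand side.

The cyano member's reaction energy at B3LYP/def2-SVP amounts to -70.1 kcal/mol, the ethyl member's to -87.5 kcal/mol; the difference comes to 17.4 kcal/mol, and the lower value belongs to the ethyl member.

For the reaction energy at B3LYP-D3(BJ)/def2-SVP the calculation returns -78.3 kcal/mol for the cyano member and -96.7 kcal/mol for the ethyl member; the ethyl member's reaction energy is the lower of the two, by 18.4 kcal/mol.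

Run the ethyl member's reaction forwards and the cyano member's backwards, on paper: the energy of that exchange is the ethyl member's reaction energy less the cyano member's.

From B3LYP/def2-SVP to B3LYP-D3(BJ)/def2-SVP, -8.2 kcal/mol is the shift of the cyano member's reaction energy and -9.2 kcal/mol that of the ethyl member's; the difference reads -17.4 kcal/mol at B3LYP/def2-SVP and -18.4 kcal/mol at B3LYP-D3(BJ)/def2-SVP and so changes by 1.0 kcal/mol.

From 374 reactions of this class 545 pairs were formed and counted: signs aside, the median is 7.2 kcal/mol for a reaction energy's shift and 0.6 kcal/mol for a difference's change, and 1.1 kcal/mol bounds the change in eight pairs out of ten; 483 pairs can be ranked at B3LYP/def2-SVP, and at B3LYP-D3(BJ)/def2-SVP the ranking is unchanged in 462, reversed in none and lost, as too close, in 21; this pair was itself counted.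

For a pair of the class that was not counted, the difference at B3LYP-D3(BJ)/def2-SVP can be put equal to the one at B3LYP/def2-SVP, a rule that is off by 1.1 kcal/mol or less eight times out of ten; in 462 of the 483 ranked pairs the lower member stays the same; for a single reaction energy the median shift is 7.2 kcal/mol, two times the difference's 0.6 kcal/mol or more; agreement between the two settings is counted; the accuracy of either level is a separate matter.

Carried over unchanged, this pair's difference would be off by 1.0 kcal/mol, within the 1.1 kcal/mol allowed; and the ethyl member keeps the lower reaction energy from B3LYP/def2-SVP to B3LYP-D3(BJ)/def2-SVP.

How often such an estimate holds was counted on some computed cases of the class; for further cases it may hold less often.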